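We begin at the board with the reaction as drawn for the 4-fluorophenyl case: `O=C1CC[N+:5](=[CH2:4])[N-:3]1.Fc1ccc([C:7]#[CH:1])cc1>>O=C1CC[N:5]2[CH2:4][C:7](c3ccc(F)cc3)=[CH:1][N:3]12`. The five-membered ring `O=C1CC[N+:5](=[CH2:4])[N-:3]1` carries a methylene end, C4, on N5, and N3 sits next to the carbonyl group of that ring. In the alkyne `Fc1ccc([C:7]#[CH:1])cc1`, C1 bears only hydrogen and C7 bears the 4-fluorophenyl group. The second member swaps this group for trimethylsilyl, as in `C[Si](C)(C)[C:7]#[CH:1]`, and everything else stays. The one change sits directly on C7, an atom that gains a bond. Two bonds must form, C4-C7 and N3-C1.

What would one expect from these structures? The forecaster reasoned that a flat aryl ring on C7 would take up charge building there and tighten the orbital match with the other molecule. The forecaster argued that a flat ring should stand little in the way of C4. It expected the trimethylsilyl group to give no conjugation to the forming double bond, and it expected the three methyl groups to obstruct the approach of C4 to C7. The forecaster thought silicon would give only minor electronic help. The forecaster concluded that the 4-fluorophenyl member would have the lower barrier, and it guessed how wide the gap would be.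

Unless something else is named, barriers are counted from the separated molecules and given in electronic energy, in the gas phase, at ωB97M-V/def2-TZVP//B3LYP-D3(BJ)/def2-SVP. The direction of the effect: the blind forecast that the 4-fluorophenyl member would have the lower barrier does not hold: the barrier in electronic energy above the separated molecules at ωB97M-V/def2-TZVP//B3LYP-D3(BJ)/def2-SVP in the gas phase for the trimethylsilyl member, 7.8 kcal/mol, is lower than that for the 4-fluorophenyl member, 11.0 kcal/mol. The blind forecast of 2.5 kcal/mol for the gap by which the 4-fluorophenyl member would lie below the other, both barriers taken in electronic energy above the separated molecules at ωB97M-V/def2-TZVP//B3LYP-D3(BJ)/def2-SVP in the gas phase, came out 5.7 kcal/mol too large. In the calculation, the barrier in electronic energy above the separated molecules at ωB97M-V/def2-TZVP//B3LYP-D3(BJ)/def2-SVP in the gas phase of the 4-fluorophenyl member lies 3.2 kcal/mol above that of the trimethylsilyl member.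

Now we look at each saddle point, taking the bonds one at a time. The group stands on C7, and the bond to ask about is C4-C7; then comes N3-C1, at the other end of the alkyne. The optimised structures have C4-C7 at 2.25 Å and N3-C1 at 2.13 Å at the transition state of the 4-fluorophenyl member, and beside it C4-C7 at 2.24 Å and N3-C1 at 2.16 Å at the transition state of the trimethylsilyl member. Bond orders are Wiberg bond orders in the IAO basis, at B3LYP-D3(BJ)/def2-SVP. The two members are about the same in the C4-C7 distance and the mean share of their change in bond order that the two forming bonds have made, all at the transition state. C4-C7 and N3-C1 are about equally far along at the transition state of the 4-fluorophenyl member, and at the transition state of the trimethylsilyl member, C4-C7 and N3-C1 are about equally far along.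

How evenly do the two bonds change? The synchronicity at the transition state of the 4-fluorophenyl member, 0.99, is larger than that at the transition state of the trimethylsilyl member, 0.92. And where on the path do these saddle points stand? The transition state is early in both members.

The step ends in the bicyclic product, drawn for the 4-fluorophenyl case as `O=C1CCN2CC(c3ccc(F)cc3)=CN12` and for the trimethylsilyl case as `C[Si](C)(C)C1=CN2C(=O)CCN2C1`. The reaction energy in electronic energy between the separate, relaxed molecules of the two sides at ωB97M-V/def2-TZVP//B3LYP-D3(BJ)/def2-SVP in the gas phase for the trimethylsilyl member, -53.1 kcal/mol, is higher than that for the 4-fluorophenyl member, -59.0 kcal/mol. Last on the board, the barrier in electronic energy above the separated molecules at B3LYP-D3(BJ)/def2-SVP in the gas phase for the 4-fluorophenyl member, 7.2 kcal/mol, is higher than that for the trimethylsilyl member, 3.6 kcal/mol.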